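`O=[N+]([O-])c1ccc([C:8]([CH2:6][O:2][CH:4]=[CH2:7])=[CH2:5])cc1`

Take the ring of reacting atoms at the saddle point of this step: six atoms, C5, C8, C6, O2, C4 and C7, lying in a chair. The reaction as drawn is `O=[N+]([O-])c1ccc([C:8]([CH2:6][O:2][CH:4]=[CH2:7])=[CH2:5])cc1>>O=[N+]([O-])c1ccc([C:8](=[CH2:6])[CH2:5][CH2:7][CH:4]=[O:2])cc1`. The step drawn here, read from left to right, is a Claisen-type [3,3]-sigmatropic rearrangement of an allyl vinyl or allyl aryl ether, sulfide or amine.

Walk around the structures. In the reactant, O2 joins C6 to C4, and C4 carries a double bond to the end carbon C7. C6 is bonded to C8, which carries the nitro-substituted benzene ring and a double bond to the end carbon C5. In the product, C7-C5 forms and O2-C6 breaks. C4-O2 rises to a double bond, which gives the aldehyde, and C7-C4 drops to a single bond. C6-C8 rises to a double bond, and C8-C5 drops to a single bond.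

The saddle point and the minima on both sides were optimised at B3LYP-D3(BJ)/def2-SVP in the gas phase. Every other level here is a single point on those geometries. How high is the barrier to this reorganisation at each level? How far does the number differ from one level to the next? What does each level give for the reaction energy?

Unless the sentence names something else, read every energy as electronic energy at B3LYP-D3(BJ)/def2-SVP in the gas phase and every barrier as measured from the reactant at its lowest located minimum. Start with a change of basis set alone: from B3LYP-D3(BJ)/def2-SVP to B3LYP-D3(BJ)/6-31G(d)//B3LYP-D3(BJ)/def2-SVP the barrier, counted from the reactant at its lowest located minimum, falls by 1.9 kcal/mol; both barriers are in electronic energy in the gas phase. The next level keeps that basis set and takes a new functional: from B3LYP-D3(BJ)/def2-SVP to M06-2X/6-31G(d)//B3LYP-D3(BJ)/def2-SVP the barrier, counted from the reactant at its lowest located minimum, rises by 4.5 kcal/mol; both barriers are in electronic energy in the gas phase. That same functional then takes another basis set: from B3LYP-D3(BJ)/def2-SVP to M06-2X/def2-TZVP//B3LYP-D3(BJ)/def2-SVP the barrier, counted from the reactant at its lowest located minimum, rises by 5.1 kcal/mol; both barriers are in electronic energy in the gas phase. A third functional comes in on this basis set: from B3LYP-D3(BJ)/def2-SVP to ωB97X-D/def2-TZVP//B3LYP-D3(BJ)/def2-SVP the barrier, counted from the reactant at its lowest located minimum, rises by 5.0 kcal/mol; both barriers are in electronic energy in the gas phase.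

Now the barriers themselves, in the same order of levels: on the geometries optimised at B3LYP-D3(BJ)/def2-SVP, the saddle point's and those of the minima on both sides, the barrier in electronic energy above the reactant at its lowest located minimum in the gas phase comes to 25.8 kcal/mol at B3LYP-D3(BJ)/def2-SVP, 23.9 kcal/mol at B3LYP-D3(BJ)/6-31G(d), 30.3 kcal/mol at M06-2X/6-31G(d), 30.9 kcal/mol at M06-2X/def2-TZVP and 30.8 kcal/mol at ωB97X-D/def2-TZVP.

The product end of the path remains. The level of the geometries gives a -17.4 kcal/mol reaction energy at B3LYP-D3(BJ)/def2-SVP in the gas phase, in electronic energy, between the reactant and the product, each at its lowest located minimum. The first single point gives a -18.1 kcal/mol reaction energy at B3LYP-D3(BJ)/6-31G(d)//B3LYP-D3(BJ)/def2-SVP in the gas phase, in electronic energy, between the reactant and the product, each at its lowest located minimum. The second comes to a -16.7 kcal/mol reaction energy at M06-2X/6-31G(d)//B3LYP-D3(BJ)/def2-SVP in the gas phase, in electronic energy, between the reactant and the product, each at its lowest located minimum. The third comes to a -15.3 kcal/mol reaction energy at M06-2X/def2-TZVP//B3LYP-D3(BJ)/def2-SVP in the gas phase, in electronic energy, between the reactant and the product, each at its lowest located minimum. The fourth gives a -18.5 kcal/mol reaction energy at ωB97X-D/def2-TZVP//B3LYP-D3(BJ)/def2-SVP in the gas phase, in electronic energy, between the reactant and the product, each at its lowest located minimum.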